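On seeing the structures the forecaster thought of what would drive the step. Before following that thought, a careful reader wants the step itself in view: `COC(=O)[C:11]1=[C:3](C(C)=O)[C@H:2]2[CH:4]=[CH:10][C@@H:6]1[CH2:1][CH2:7]2>>COC(=O)[c:11]1[c:3](C(C)=O)[cH:2][cH:4][cH:10][cH:6]1.[CH2:1]=[CH2:7]`.

The step drawn here, read from left to right, is a retro-Diels-Alder loss of an alkene from a bicyclooctadiene to an arene.

What exactly is drawn on the left? C2 and C6 are the two bridgeheads, and three bridges join them. One bridge runs through C3 and C11, which share a double bond; the acetyl group stands on C3 and the ester group on C11. A second bridge runs through C4 and C10, which also share a double bond. The third is the saturated pair C7 and C1. What must change can be read off the drawing. C2-C7 breaks and C6-C1 breaks, while C1-C7 rises to a double bond and leaves as ethylene. The six carbons C11, C3, C2, C4, C10 and C6 stay behind as a benzene ring, with the ester and acetyl groups on neighbouring positions.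

The forecaster reasoned that gaining this ring would make the step strongly downhill. It argued that this driving force would pull the transition state toward the reactant side. The breaking bonds should need only a moderate stretch before delocalization would stabilise the system. Each of them was expected to lengthen from a normal single-bond value to a moderate distance. The forecaster judged the acetyl group to be the slightly stronger acceptor, and it expected C2-C7 to be fractionally the longer bond. The forecaster reasoned that the two carbonyl groups would lower the barrier against that of the unsubstituted bicyclic diene, and it guessed one definite value for that barrier. The forecaster concluded that the transition state would be early.

What has to be known first? Is there one saddle point between the two ends, and what kind of path passes through it? The calculation locates a transition state with a single imaginary frequency of 538i cm-1, and the path runs in one stage.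

How far has each bond stretched at that point? The optimised structures give a C2-C7 distance of 1.57 Å at the reactant end of the path and a C2-C7 distance of 2.12 Å at the transition state. The forecast of 2.24 Å for C2-C7 was 0.12 Å too long, which counts as a hit. The second breaking bond has a C6-C1 distance of 1.57 Å at the reactant end of the path and a C6-C1 distance of 2.08 Å at the transition state. The forecast of 2.20 Å for C6-C1 was 0.12 Å too long, which counts as a hit.

Which of the two carries the motion across the saddle? C2-C7 makes up 47% of the stretching of the two breaking bonds in the imaginary mode, and C6-C1 makes up 53% of the stretching of the two breaking bonds in the imaginary mode.

How much bonding is left across those distances, and how much has moved elsewhere? The charges are IAO charges and the bond orders are of Wiberg's kind, in the IAO basis, at B3LYP-D3(BJ)/def2-SVP. The two breaking bonds have a C2-C7 bond order of 0.45 at the transition state and a C6-C1 bond order of 0.48. The departing pair of carbons has a C1-C7 bond order of 1.43. The ring bonds at one bridgehead have a C2-C3 bond order of 1.20 and a C2-C4 bond order of 1.21. Those at the other have a C11-C6 bond order of 1.17 and a C6-C10 bond order of 1.21. The two ring bonds drawn double on the left have a C3-C11 bond order of 1.54 and a C10-C4 bond order of 1.66.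

Does charge shift on the departing carbons? The calculation assigns a charge of -0.23 e on C1 at the reactant end of the path, then a charge of -0.27 e on C1 at the transition state. The neighbouring methylene end has a charge of -0.23 e on C7 at the reactant end of the path, then a charge of -0.26 e on C7 at the transition state.

What share of the change in bonding has been covered at the saddle? C2-C7 has covered 52% of the way to its product bond order, and C6-C1 has covered 50% of the way to its product bond order. On average the two breaking bonds stand at 51% of their change in bond order, with a synchronicity of 0.97 at the transition state. Along the path C2-C7 and C6-C1 change together. On the position of the saddle point along the path, the blind forecast that the transition state would be early does not hold: this is a central transition state.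

One question remains: how high does the path climb? Barriers are counted from the minimum at the reactant end of the path; unless something else is named they are given in electronic energy, in the gas phase, at ωB97M-V/def2-TZVP//B3LYP-D3(BJ)/def2-SVP. For the far end of the path the calculation arrives at a reaction energy in electronic energy between the minima at the two ends of the path at ωB97M-V/def2-TZVP//B3LYP-D3(BJ)/def2-SVP in the gas phase that comes to 1.6 kcal/mol. At this level and between these minima, the forecast that the step would be strongly downhill does not hold. The climb to the saddle point comes out as a barrier of 35.2 kcal/mol in electronic energy above the minimum at the reactant end of the path at ωB97M-V/def2-TZVP//B3LYP-D3(BJ)/def2-SVP in the gas phase. The blind forecast of 32.0 kcal/mol for the barrier in electronic energy above the minimum at the reactant end of the path at ωB97M-V/def2-TZVP//B3LYP-D3(BJ)/def2-SVP in the gas phase was 3.2 kcal/mol too low.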